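The reaction as drawn, `C=C(COC)/[CH:4]=[CH:6]\[CH:8]=[CH:5]/[CH3:3]>>C=C(COC)[CH2:4]/[CH:6]=[CH:8]\[CH:5]=[CH2:3]`, puts a methyl group at one end of the reacting chain: C3, with its hydrogen H3. At the other end, C4 bears a carbon that holds both a methylene end and a methoxymethyl group. Between them stand C5, C8 and C6, with double bonds at C6-C4 and C5-C8.

As drawn, from left to right, this step is a [1,5]-sigmatropic hydrogen shift.

H3-C3 breaks and H3-C4 forms. C3-C5 and C8-C6 each rise to a double bond, while C5-C8 and C6-C4 each drop to a single bond.

From the structures one would expect the step to run uphill. The forecaster reasoned that C4 would turn tetrahedral and would cut the conjugation of the diene with the methylene end. It reasoned that trading an internal double bond for a terminal one should cost energy as well. For the climb, the starting point was an unsubstituted hydrogen shift of this kind, as the forecaster pictured it. The forecaster reasoned that the conjugation at C4 would be partly lost at the transition state and that an uphill step would push the barrier up too. The forecaster concluded that the barrier should lie a little above the unsubstituted value.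

The height of the saddle point is the next question, and here energies are given in electronic energy at ωB97M-V/def2-TZVP//B3LYP-D3(BJ)/def2-SVP in the gas phase and a barrier is counted from the reactant at its lowest located minimum, unless something else is named. The calculation opens with a 39.3 kcal/mol barrier above the reactant at its lowest located minimum, in electronic energy at ωB97M-V/def2-TZVP//B3LYP-D3(BJ)/def2-SVP in the gas phase. As for that climb, the blind forecast of 37.0 kcal/mol for the barrier in electronic energy above the reactant at its lowest located minimum at ωB97M-V/def2-TZVP//B3LYP-D3(BJ)/def2-SVP in the gas phase came out 2.3 kcal/mol too low.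

One saddle point carries several correct numbers. The first step along the kinds of energy brings a 36.1 kcal/mol barrier above the reactant at its lowest located minimum, in electronic energy with zero-point energy at ωB97M-V/def2-TZVP//B3LYP-D3(BJ)/def2-SVP in the gas phase. The enthalpy of activation is the enthalpy of the saddle point minus the enthalpy of the reactant. The calculation then yields a 35.3 kcal/mol barrier above the reactant at its lowest located minimum, in enthalpy at ωB97M-V/def2-TZVP//B3LYP-D3(BJ)/def2-SVP in the gas phase. Next comes a 37.2 kcal/mol barrier above the reactant at its lowest located minimum, in free energy (harmonic, 1 atm) at ωB97M-V/def2-TZVP//B3LYP-D3(BJ)/def2-SVP in the gas phase. The treatment of the low modes brings a 37.1 kcal/mol barrier above the reactant at its lowest located minimum, in free energy (low modes after Grimme, 1 atm) at ωB97M-V/def2-TZVP//B3LYP-D3(BJ)/def2-SVP in the gas phase. The other standard state appears with a 37.2 kcal/mol barrier above the reactant at its lowest located minimum, in free energy (harmonic, 1 M) at ωB97M-V/def2-TZVP//B3LYP-D3(BJ)/def2-SVP in the gas phase. Its counterpart for the low modes is a 37.1 kcal/mol barrier above the reactant at its lowest located minimum, in free energy (low modes after Grimme, 1 M) at ωB97M-V/def2-TZVP//B3LYP-D3(BJ)/def2-SVP in the gas phase.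

The step leads to a 1.0 kcal/mol reaction energy between the minima at the two ends of the path, in electronic energy at ωB97M-V/def2-TZVP//B3LYP-D3(BJ)/def2-SVP in the gas phase. The geometry's own method yields a 2.9 kcal/mol reaction energy between the minima at the two ends of the path, in electronic energy at B3LYP-D3(BJ)/def2-SVP in the gas phase. The two species show a 0.2 kcal/mol reaction energy between the reactant and the product, each at its lowest located minimum, in electronic energy at ωB97M-V/def2-TZVP//B3LYP-D3(BJ)/def2-SVP in the gas phase. The blind forecast of 7.0 kcal/mol for the reaction energy in electronic energy between the reactant and the product, each at its lowest located minimum at ωB97M-V/def2-TZVP//B3LYP-D3(BJ)/def2-SVP in the gas phase came out 6.8 kcal/mol too high.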